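`O=[C:5]=[CH2:1].COC(=O)OC[CH:6]=[O:2]`

The bonds to make are C1-C6 and C5-O2, and both can be read from the drawn reaction, `O=[C:5]=[CH2:1].COC(=O)OC[CH:6]=[O:2]>>COC(=O)OC[C@@H:6]1[CH2:1][C:5](=O)[O:2]1`. The step drawn here, read from left to right, is a [2+2] cycloaddition of a ketene with a carbonyl compound to a beta-lactone.

On the left stand two molecules. In the ketene `O=[C:5]=[CH2:1]`, C1 is the methylene end and C5 is the middle carbon of the chain. The carbonyl partner `COC(=O)OC[CH:6]=[O:2]` is an aldehyde, with C6 as its carbonyl carbon and O2 as its carbonyl oxygen. C6 carries the aldehyde hydrogen. It also carries a methylene arm, and that arm ends in a methyl carbonate group attached through oxygen. On the right stands one molecule, `COC(=O)OC[C@@H]1CC(=O)O1`, and it holds a four-membered ring.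

C1-C6 forms, joining the methylene end of the ketene to the aldehyde carbon. C5-O2 forms, joining the middle carbon of the ketene to the aldehyde oxygen. C1-C5 drops to a single bond. C6-O2 drops to a single bond as well. Each of these two stays in the product, and no pair of bonded atoms comes apart. The oxygen on C5 is the carbonyl oxygen of the lactone on the right, and O2 is its ring oxygen. C6 is a stereocentre in the product, and the drawing gives it one configuration.

Throughout this class two molecules become one; everything here is at B3LYP-D3(BJ)/def2-SVP in the gas phase, the geometries and harmonic frequencies too; a reaction energy here is the product side's energy less the reactant side's, taken between the separate, relaxed molecules of the two sides. This step's reaction energy is -32.9 kcal/mol in electronic energy and -27.1 kcal/mol with zero-point energy: a correction of +5.8 kcal/mol. Every vibration keeps some energy even at absolute zero, its zero-point energy; one molecule made from two has more vibrations than the two had together. Over all 22,029 computed steps in which two molecules become one, whatever their class, none larger than 28 non-hydrogen atoms, the corrections have their median at +4.5 kcal/mol; +3.4 kcal/mol to +5.6 kcal/mol holds four in five; for a step whose class is not counted, that gives: electronic reaction energy plus 4.5 kcal/mol, margin 1.1 kcal/mol. That count is mostly of cycloadditions, though, and a whole class of any kind can lie outside its margin. The 383 steps counted for this class have their median correction at +4.8 kcal/mol, and four in five of the corrections lie between +4.2 kcal/mol and +5.2 kcal/mol; this step lies over that range. The class's rule gives a further step's reaction energy with zero-point energy as its electronic reaction energy plus 4.8 kcal/mol, give or take 0.6 kcal/mol, that range's farthest reach from its median; both margins are on the correction between the two kinds of energy, neither on the level's own error. Here the rule by the count of molecules yields -28.4 kcal/mol and the calculation -27.1 kcal/mol: a gap of 1.3 kcal/mol, outside that rule's margin of 1.1 kcal/mol. The class's rule yields -32.9 kcal/mol plus 4.8 kcal/mol, that is -28.1 kcal/mol, and leaves 1.0 kcal/mol to the computed -27.1 kcal/mol: outside the class's margin of 0.6 kcal/mol; on this step the class's rule is the closer of the two.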